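`C[CH:1]=[O:2].C/[N:3]=[CH:4]\N`

Groups at the reacting atoms, as drawn: in acetaldehyde the carbonyl carbon C1 carries a methyl group and a hydrogen, with O2 as the carbonyl oxygen; in the formamidine partner the imine nitrogen N3 carries a methyl group and the imine carbon C4 carries an amino group and a hydrogen. The reaction: `C[CH:1]=[O:2].C/[N:3]=[CH:4]\N>>C[N:3]1[CH:1](C)[O:2][CH:4]1N`. Sorted by what happens to the bonds, this step stands with steps that start from two molecules, from a public data set, recomputed alike, in which likewise a carbon-nitrogen bond forms, a carbon-oxygen bond forms, a carbon-nitrogen double bond becomes a single bond and a carbon-oxygen double bond becomes a single bond. For the class it counts which bonds change and which of them share an atom, nothing else in the molecules; no member has more than 9 non-hydrogen atoms.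

Two double bonds meet here, one from each molecule, and each joins a carbon to a heteroatom. The new bonds link them crosswise. N3-C1 forms, between the imine nitrogen and the aldehyde carbon. C4-O2 forms, between the imine carbon and the aldehyde oxygen. C1-O2 drops to a single bond, and C4-N3 drops to a single bond. At the saddle point N3, C1, O2 and C4 form a ring of four atoms. Every atom of both molecules ends up in the product. New in it is a four-membered ring of two carbons, one oxygen and one nitrogen. C1 now bears the methyl group, a hydrogen, O2 and N3. C4 bears the amino group, a hydrogen, O2 and N3. N3 is now an amine nitrogen with three bonds to carbon, and O2 is an ether oxygen between C1 and C4.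

Geometries from B3LYP-D3(BJ)/def2-SVP; on them electronic energies in the gas phase, barriers from the separated molecules. This step's barrier reads 28.4 kcal/mol at M06-2X/def2-TZVP and 27.1 kcal/mol at ωB97M-V/def2-TZVP, a move by -1.3 kcal/mol. The 88 steps of its class computed alike show -1.5 kcal/mol in the median for that change, eight of ten between -2.3 kcal/mol and -0.9 kcal/mol: this step lies inside that span. What carries over to a next step computed alike is the barrier at M06-2X/def2-TZVP plus the class's median, with an allowance of 0.8 kcal/mol, as an estimate of the barrier at ωB97M-V/def2-TZVP: of the steps counted, eight of ten or more bear that out. If nothing is added, this step's barrier at M06-2X/def2-TZVP is 1.3 kcal/mol off the one at ωB97M-V/def2-TZVP; with the median added the sum reads 26.9 kcal/mol and misses by 0.2 kcal/mol: within the allowance. The 88 steps counted include this step.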